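Student: What happens when these two molecules meet, and how high is the barrier?

Tutor: Let us begin with the drawing: `COc1cccc[n:4]1.Fc1ccc([CH2:7][Cl:3])cc1>>COc1cccc[n+:4]1[CH2:7]c1ccc(F)cc1.[Cl-:3]`. On the left, N4 is the ring nitrogen of the first molecule, and the ring carbon beside it carries a methoxy group. In the second molecule, C7 is a methylene carbon that holds Cl3 on one side and a benzene ring on the other, and that ring has a fluorine para to C7. On the right, N4 is bonded to C7 and carries a positive formal charge, while Cl3 stands alone as chloride. So N4-C7 forms and C7-Cl3 breaks. The step drawn here, read from left to right, is a Menshutkin-type alkylation of an azine at nitrogen by an alkyl halide.

Let me tell you what a forecaster expected from the structures alone. The forecaster pictured N4 attacking C7 from the side opposite Cl3. It expected a single event, one smooth stage with no hidden intermediate. The forecaster reasoned that a neutral nitrogen would have to become positively charged, so the transition state should need substantial bond formation to N4 and should sit late rather than central. The forecaster thought that C7 could tolerate partial positive charge, and it expected C7-Cl3 to change ahead of N4-C7 for that reason. The forecaster reasoned that the methoxy group beside N4 would make N4 a weaker nucleophile. It expected the polar continuum to stabilise the developing charges at the transition state, and it judged the height of the barrier from these two effects.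

Now we can walk along the path. For the energies, barriers are counted from the complex of the two partners; unless something else is named they are given in electronic energy, in a conductor-like polarizable continuum model of acetonitrile, at B3LYP-D3(BJ)/ma-def2-SVP (with p functions on hydrogen); the geometries were optimised in that medium too. For the bonds, the bond orders are of Wiberg's kind, in the IAO basis.

On the climb, take the atoms N4, C7 and Cl3: 26% into the stretch of the path in which the bonds change, the electronic energy at B3LYP-D3(BJ)/ma-def2-SVP (with p functions on hydrogen) in a conductor-like polarizable continuum model of acetonitrile stands at 13.1 kcal/mol above the complex of the two partners; N4-C7 is 2.46 Å long (bond order 0.12), C7-Cl3 is 2.24 Å long (0.59).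

Where does the transition state lie? The transition state lies at 42% of the stretch of the path in which the bonds change. The blind forecast that the transition state would be late does not hold: the two forming and breaking bonds have made 42% of their change in bond order at the transition state, on average: by that measure (under 40% early, over 60% late) it is central; where it lies on the way, in per cent of the stretch, is another measure.

Do N4-C7 and C7-Cl3 change together or one after the other? The blind forecast that C7-Cl3 would change before N4-C7 along the path holds: along the path N4-C7 lags behind C7-Cl3. C7-Cl3 is half changed at 36% of the stretch of the path in which the bonds change, and N4-C7 is half changed at 63% of that stretch. On the shape of the profile, the blind forecast that the path would run in one stage holds: the path has a single stage.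

How high is the barrier? The calculation gives a barrier in electronic energy above the complex of the two partners at ωB97M-V/def2-TZVP//B3LYP-D3(BJ)/ma-def2-SVP (with p functions on hydrogen) in a conductor-like polarizable continuum model of acetonitrile that comes to 22.6 kcal/mol. Right beside it stands a barrier in electronic energy above the complex of the two partners at B3LYP-D3(BJ)/ma-def2-SVP (with p functions on hydrogen) in a conductor-like polarizable continuum model of acetonitrile that comes to 14.7 kcal/mol. The blind forecast of 23.0 kcal/mol for the barrier in electronic energy above the complex of the two partners at B3LYP-D3(BJ)/ma-def2-SVP (with p functions on hydrogen) in a conductor-like polarizable continuum model of acetonitrile came out 8.3 kcal/mol too high.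

On the descent, keep your eye on N4 and Cl3: 77% into the stretch of the path in which the bonds change, the electronic energy at B3LYP-D3(BJ)/ma-def2-SVP (with p functions on hydrogen) in a conductor-like polarizable continuum model of acetonitrile stands at 6.5 kcal/mol above the complex of the two partners; N4-C7 is 1.88 Å long (bond order 0.64), C7-Cl3 is 2.81 Å long (0.09). The point at 77% of that stretch is not the path's end: its energy stands 23.8 kcal/mol above the minimum at the product end of the path. The whole path has a reaction energy in electronic energy between the minima at the two ends of the path at B3LYP-D3(BJ)/ma-def2-SVP (with p functions on hydrogen) in a conductor-like polarizable continuum model of acetonitrile that comes to -17.3 kcal/mol.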